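Let us put the two structures side by side and begin with the one thing that differs: a tert-butyl group in one, a 3,5-difluorophenyl group in the other. Here is the tert-butyl member, `CC(C)(C)C1([S@@H+:5][SiH2-:7])CC1>>CC(C)(C)C1([S:5][SiH3:7])CC1`, and here is the 3,5-difluorophenyl member, `Fc1cc(F)cc(C2([S@@H+:5][SiH2-:7])CC2)c1>>Fc1cc(F)cc(C2([S:5][SiH3:7])CC2)c1`.

Both groups stand on a carbon of a three-membered ring. That ring carbon stands between the varied group and S5, an atom that gives up a bond. The group itself touches none of the reacting atoms.

Now let us read the step off the drawing. H5 leaves S5 and goes to Si7: S5-H5 breaks and Si7-H5 forms. S5 stays joined to Si7. In the reactant, S5 carries a formal plus and Si7 a formal minus; in the product, both are neutral.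

That leaves us two questions on the board. Does a change one atom away from S5 reach the barrier, and in which direction? And what does the transition state of each member look like?

For the energies, we take it that unless something else is named, an energy here is an electronic energy at ωB97M-V/def2-TZVP on geometries from B3LYP-D3(BJ)/def2-SVP in the gas phase and a barrier is counted from the reactant at its lowest located minimum. Turning to the barrier, from the tert-butyl member to the 3,5-difluorophenyl member the barrier in electronic energy above the reactant at its lowest located minimum at ωB97M-V/def2-TZVP//B3LYP-D3(BJ)/def2-SVP in the gas phase goes down by 2.6 kcal/mol, from 21.8 kcal/mol to 19.2 kcal/mol.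

For the transition states we need a measure of how far each bond has come, and bond orders are Wiberg bond orders in the IAO basis, at B3LYP-D3(BJ)/def2-SVP. The group's ring carbon is attached to S5. The bond to ask about next is S5-H5, and then Si7-H5. How do these two stand against each other in the tert-butyl member? Si7-H5 and S5-H5 are about equally far along at the transition state of the tert-butyl member. And in the 3,5-difluorophenyl member? At the transition state of the 3,5-difluorophenyl member, Si7-H5 and S5-H5 are about equally far along. As for its place on the path, the transition state is central in both members. Setting the two members bond by bond, the two members are about the same in the mean share of their change in bond order that the two forming and breaking bonds have made, the share of its change in bond order that Si7-H5 has made, the share of its change in bond order that S5-H5 has made and the synchronicity, all at the transition state.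

Where does the step end? Both products have the hydrogen on silicon, `CC(C)(C)C1(S[SiH3])CC1` and `Fc1cc(F)cc(C2(S[SiH3])CC2)c1`. For these two end points, the reaction energy in electronic energy between the reactant and the product, each at its lowest located minimum at ωB97M-V/def2-TZVP//B3LYP-D3(BJ)/def2-SVP in the gas phase for the 3,5-difluorophenyl member, -46.0 kcal/mol, is lower than that for the tert-butyl member, -43.4 kcal/mol.

We end with a second pair of barriers to hold beside the first, and here the barrier in electronic energy above the reactant at its lowest located minimum at B3LYP-D3(BJ)/def2-SVP in the gas phase for the tert-butyl member, 17.5 kcal/mol, is higher than that for the 3,5-difluorophenyl member, 15.2 kcal/mol.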